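A: The bonds to be made and broken, as drawn in `O=[c:2]1[o:1][n:8][c:7](-[c:9]2cccc(-c3ccco3)c2)[o:5]1>>O=[C:2]=[O:1].c1coc(-c2ccc[c:9]([N:8]=[C:7]=[O:5])c2)c1`: C9-N8 forms, while C9-C7, N8-O1 and C2-O5 break.

B: Read that off the ring for me.

A: The drawn ring has five atoms: C2, O1, N8, C7 and O5. C2 carries a carbonyl oxygen. C7 carries the benzene ring through C9, and the furan ring stands on that benzene ring. The two products are `O=[C:2]=[O:1]`, made of C2, O1 and the carbonyl oxygen, and `O=C=Nc1cccc(-c2ccco2)c1`.

B: Which atom ends up on C9?

A: N8, through the new bond C9-N8. C7 stays bonded to N8 and O5.

B: And the ring bonds that survive?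

A: C7-O5 rises to a double bond, and O1-C2 rises to a double bond as well.

As drawn, from left to right, this step is a loss of carbon dioxide from a dioxazolone to an isocyanate (the Lossen type).

B: Where do the structures come from?

A: The saddle point and the minima on both sides were optimised at B3LYP-D3(BJ)/def2-SVP in the gas phase. Every other level in this discussion is a single point on those geometries.

B: Then three questions stand open. How high is the barrier at the level of the geometries? What is the reaction energy there? And how far do both numbers differ from level to level?

A: Barriers are counted from the reactant at its lowest located minimum; unless something else is named they are given in electronic energy, in the gas phase, at B3LYP-D3(BJ)/def2-SVP. The calculation finds a barrier in electronic energy above the reactant at its lowest located minimum at B3LYP-D3(BJ)/def2-SVP in the gas phase that comes to 42.4 kcal/mol.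

B: And between the reactant and the two products?

A: Between them lies a reaction energy in electronic energy between the separate, relaxed molecules of the two sides at B3LYP-D3(BJ)/def2-SVP in the gas phase that comes to -40.9 kcal/mol.

B: Now the other levels, one at a time. Take PBE0-D3(BJ)/def2-SVP: how high is the saddle point?

A: Computed there, the step has a barrier in electronic energy above the reactant at its lowest located minimum at PBE0-D3(BJ)/def2-SVP//B3LYP-D3(BJ)/def2-SVP in the gas phase that comes to 49.9 kcal/mol. Set against B3LYP-D3(BJ)/def2-SVP, PBE0-D3(BJ)/def2-SVP//B3LYP-D3(BJ)/def2-SVP raises the barrier, counted from the reactant at its lowest located minimum, by 7.4 kcal/mol, both in electronic energy in the gas phase.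

B: What about the two sides?

A: For them the calculation has a reaction energy in electronic energy between the separate, relaxed molecules of the two sides at PBE0-D3(BJ)/def2-SVP//B3LYP-D3(BJ)/def2-SVP in the gas phase that comes to -35.6 kcal/mol.

B: Next, ωB97X-D/def2-SVP. What are its two numbers?

A: The step shows a barrier in electronic energy above the reactant at its lowest located minimum at ωB97X-D/def2-SVP//B3LYP-D3(BJ)/def2-SVP in the gas phase that comes to 49.6 kcal/mol, and the two sides show a reaction energy in electronic energy between the separate, relaxed molecules of the two sides at ωB97X-D/def2-SVP//B3LYP-D3(BJ)/def2-SVP in the gas phase that comes to -39.9 kcal/mol. Set against B3LYP-D3(BJ)/def2-SVP, ωB97X-D/def2-SVP//B3LYP-D3(BJ)/def2-SVP raises the barrier, counted from the reactant at its lowest located minimum, by 7.2 kcal/mol, both in electronic energy in the gas phase.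

B: And ωB97M-V/def2-TZVP?

A: Here the saddle point stands at a barrier in electronic energy above the reactant at its lowest located minimum at ωB97M-V/def2-TZVP//B3LYP-D3(BJ)/def2-SVP in the gas phase that comes to 45.2 kcal/mol. The loss of carbon dioxide as a whole comes out with a reaction energy in electronic energy between the separate, relaxed molecules of the two sides at ωB97M-V/def2-TZVP//B3LYP-D3(BJ)/def2-SVP in the gas phase that comes to -38.0 kcal/mol. Set against B3LYP-D3(BJ)/def2-SVP, ωB97M-V/def2-TZVP//B3LYP-D3(BJ)/def2-SVP raises the barrier, counted from the reactant at its lowest located minimum, by 2.8 kcal/mol, both in electronic energy in the gas phase.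

B: Two levels remain, M06-2X/6-31G(d) and M06-2X/def2-TZVP, with one name for the method and two basis sets. What does the first of these two give?

A: The step carries a barrier in electronic energy above the reactant at its lowest located minimum at M06-2X/6-31G(d)//B3LYP-D3(BJ)/def2-SVP in the gas phase that comes to 53.0 kcal/mol. The two sides are separated by a reaction energy in electronic energy between the separate, relaxed molecules of the two sides at M06-2X/6-31G(d)//B3LYP-D3(BJ)/def2-SVP in the gas phase that comes to -32.2 kcal/mol. Set against B3LYP-D3(BJ)/def2-SVP, M06-2X/6-31G(d)//B3LYP-D3(BJ)/def2-SVP raises the barrier, counted from the reactant at its lowest located minimum, by 10.6 kcal/mol, both in electronic energy in the gas phase.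

B: And the second basis set?

A: The saddle point now has a barrier in electronic energy above the reactant at its lowest located minimum at M06-2X/def2-TZVP//B3LYP-D3(BJ)/def2-SVP in the gas phase that comes to 50.0 kcal/mol, and the two sides have a reaction energy in electronic energy between the separate, relaxed molecules of the two sides at M06-2X/def2-TZVP//B3LYP-D3(BJ)/def2-SVP in the gas phase that comes to -39.5 kcal/mol. Set against B3LYP-D3(BJ)/def2-SVP, M06-2X/def2-TZVP//B3LYP-D3(BJ)/def2-SVP raises the barrier, counted from the reactant at its lowest located minimum, by 7.6 kcal/mol, both in electronic energy in the gas phase.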